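`C1CC1[C:5]#[N+:4][O-:6].FC(F)(F)[N:1]=[CH2:3]`

Five atoms, C5, N4, O6, C3 and N1, make up the ring in which the bonds change in `C1CC1[C:5]#[N+:4][O-:6].FC(F)(F)[N:1]=[CH2:3]>>FC(F)(F)[N:1]1[C:5](C2CC2)=[N:4][O:6][CH2:3]1`. As drawn, from left to right, this step is a 1,3-dipolar cycloaddition of a nitrile oxide to an imine. C5 bears the cyclopropyl ring and is bonded to N4, which carries a formal positive charge, while O6 carries a formal negative charge. In the second partner, N1 bears the trifluoromethyl group and C3 is a methylene end. Two new bonds close the ring, C5-N1 and O6-C3, C5-N4 drops from a triple to a double bond, and N1-C3 drops to a single bond.

How high is the barrier of this step? To which kind of energy does a given value belong, and from which point is it counted? How far apart do the two possible starting points lie? And where does the step lead?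

What follows is electronic energy at ωB97M-V/def2-TZVP on geometries from B3LYP-D3(BJ)/def2-SVP in the gas phase, with each barrier counted from the separated molecules, wherever nothing else is named. The saddle point presents a barrier that comes to 6.5 kcal/mol in electronic energy above the separated molecules at ωB97M-V/def2-TZVP//B3LYP-D3(BJ)/def2-SVP in the gas phase.

Zero-point energy comes next, with a barrier that comes to 7.5 kcal/mol in electronic energy with zero-point energy above the separated molecules at ωB97M-V/def2-TZVP//B3LYP-D3(BJ)/def2-SVP in the gas phase. At B3LYP-D3(BJ)/def2-SVP in the gas phase, electronic energy with zero-point energy in place of electronic energy moves the barrier, counted from the separated molecules, by 1.0 kcal/mol: the two values count as about the same. Enthalpy then gives a barrier that comes to 6.9 kcal/mol in enthalpy above the separated molecules at ωB97M-V/def2-TZVP//B3LYP-D3(BJ)/def2-SVP in the gas phase. At B3LYP-D3(BJ)/def2-SVP in the gas phase, enthalpy in place of electronic energy moves the barrier, counted from the separated molecules, by 0.4 kcal/mol: the two values count as about the same. The step to free energy brings a barrier that comes to 20.4 kcal/mol in free energy (harmonic, 1 atm) above the separated molecules at ωB97M-V/def2-TZVP//B3LYP-D3(BJ)/def2-SVP in the gas phase. At B3LYP-D3(BJ)/def2-SVP in the gas phase, free energy (harmonic, 1 atm) in place of electronic energy raises the barrier, counted from the separated molecules, by 13.9 kcal/mol.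

The treatment of low modes after Grimme places the entropy of each vibration between that of a harmonic oscillator and that of a free rotor, the softer the vibration the closer to the rotor, while zero-point energy and enthalpy stay harmonic. With this treatment the saddle point carries a barrier that comes to 21.1 kcal/mol in free energy (low modes after Grimme, 1 atm) above the separated molecules at ωB97M-V/def2-TZVP//B3LYP-D3(BJ)/def2-SVP in the gas phase.

The standard state remains to be considered. The harmonic treatment yields a barrier that comes to 18.5 kcal/mol in free energy (harmonic, 1 M) above the separated molecules at ωB97M-V/def2-TZVP//B3LYP-D3(BJ)/def2-SVP in the gas phase. The treatment after Grimme yields a barrier that comes to 19.2 kcal/mol in free energy (low modes after Grimme, 1 M) above the separated molecules at ωB97M-V/def2-TZVP//B3LYP-D3(BJ)/def2-SVP in the gas phase.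

All of these values share one zero, the separated molecules. The two partners also form a complex, and the reactant end of the path offers that minimum as a second zero. The same saddle point then shows a barrier that comes to 13.9 kcal/mol in electronic energy above the complex of the two partners at ωB97M-V/def2-TZVP//B3LYP-D3(BJ)/def2-SVP in the gas phase. In free energy the corresponding value is a barrier that comes to 16.7 kcal/mol in free energy (harmonic, 1 M) above the complex of the two partners at ωB97M-V/def2-TZVP//B3LYP-D3(BJ)/def2-SVP in the gas phase. Counted from the complex of the two partners the barrier in electronic energy at B3LYP-D3(BJ)/def2-SVP in the gas phase is 9.4 kcal/mol higher than counted from the separated molecules. The depth of the complex is no sharp number here: in a double-zeta basis close partners borrow each other's basis functions, and that lowers both the complex and the transition state by a few kcal/mol against the separated molecules.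

The path ends at the new ring of `FC(F)(F)N1CON=C1C1CC1`. The step shows a reaction energy that comes to -31.6 kcal/mol in electronic energy between the minima at the two ends of the path at B3LYP-D3(BJ)/def2-SVP in the gas phase. The calculation reports a reaction energy that comes to -38.3 kcal/mol in electronic energy between the minima at the two ends of the path at ωB97M-V/def2-TZVP//B3LYP-D3(BJ)/def2-SVP in the gas phase.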